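`CC(C)[C:7]([SiH2:9]C)=[O:5]`

What barrier does the step below have at each of three levels of theory, and how far do the levels differ for this one saddle point?

C7 is the carbonyl carbon of `CC(C)[C:7]([SiH2:9]C)=[O:5]`: it carries the doubly bonded oxygen O5, an isopropyl group and Si9, and Si9 in turn bears a methyl group and two hydrogens. The whole step as drawn is `CC(C)[C:7]([SiH2:9]C)=[O:5]>>CC(C)[C:7][O:5][SiH2:9]C`. The step drawn here, read from left to right, is a 1,2-shift of silicon from carbon to oxygen in an acylsilane. Reading the two sides against each other, Si9-O5 forms and Si9-C7 breaks. C7-O5 drops to a single bond. On the right, O5 links C7 to Si9, and C7 is left with two bonds, one to O5 and one to the isopropyl group. The methyl group and the two hydrogens stay on Si9, and the isopropyl group stays on C7.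

The saddle point and the minima on both sides were optimised at B3LYP-D3(BJ)/def2-SVP, and the other two levels are single points on those geometries. How high is the barrier at the level of the geometry? What do the two single-point levels give? And how far does each of them lie from the first value?

Energies are given in electronic energy at B3LYP-D3(BJ)/def2-SVP in the gas phase and a barrier is counted from the reactant at its lowest located minimum, unless something else is named. For the step as drawn, the calculation finds a 38.1 kcal/mol barrier at B3LYP-D3(BJ)/def2-SVP in the gas phase, in electronic energy, above the reactant at its lowest located minimum. The first single-point level assigns the saddle point a 33.6 kcal/mol barrier at PBE0-D3(BJ)/def2-TZVP//B3LYP-D3(BJ)/def2-SVP in the gas phase, in electronic energy, above the reactant at its lowest located minimum. The second one assigns it a 37.9 kcal/mol barrier at ωB97X-D/6-311+G(d,p)//B3LYP-D3(BJ)/def2-SVP in the gas phase, in electronic energy, above the reactant at its lowest located minimum.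

Now the other end of the path, the product with Si9 on O5. The geometry's own level places there a reaction energy of 34.9 kcal/mol at B3LYP-D3(BJ)/def2-SVP in the gas phase, in electronic energy, between the reactant and the product, each at its lowest located minimum. Next comes a reaction energy of 33.0 kcal/mol at PBE0-D3(BJ)/def2-TZVP//B3LYP-D3(BJ)/def2-SVP in the gas phase, in electronic energy, between the reactant and the product, each at its lowest located minimum. The remaining level assigns the step a reaction energy of 34.4 kcal/mol at ωB97X-D/6-311+G(d,p)//B3LYP-D3(BJ)/def2-SVP in the gas phase, in electronic energy, between the reactant and the product, each at its lowest located minimum.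

That leaves the distance of each single-point barrier from the first value. Set against B3LYP-D3(BJ)/def2-SVP, PBE0-D3(BJ)/def2-TZVP//B3LYP-D3(BJ)/def2-SVP lowers the barrier, counted from the reactant at its lowest located minimum, by 4.5 kcal/mol; both barriers are in electronic energy in the gas phase. For the remaining level, set against B3LYP-D3(BJ)/def2-SVP, ωB97X-D/6-311+G(d,p)//B3LYP-D3(BJ)/def2-SVP moves the barrier, counted from the reactant at its lowest located minimum, by 0.2 kcal/mol: the two values count as about the same; both barriers are in electronic energy in the gas phase.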